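`[H]/N=[C:3](/[NH2:5])[C@:2](C)(N)[C:7]#N`

N5-C7 has to form, and C2-C7 and C3-N5 have to break, in `[H]/N=[C:3](/[NH2:5])[C@:2](C)(N)[C:7]#N>>C[C:2](N)=[C:3]=N.N#[C:7][NH2:5]`. A class here gathers steps in which the same bonds change; in this step a carbon-nitrogen bond forms, a carbon-carbon bond breaks, a carbon-nitrogen bond breaks and a carbon-carbon single bond becomes a double bond; its fellow members are steps that start from one molecule, from two public data sets, recomputed here. Of a structure only the changing bonds, and which of them have an atom in common, decide on membership; 10 non-hydrogen atoms is the largest member's size.

What are you starting from? The reactant is a single molecule, an amidine. C3 carries an imine nitrogen with its hydrogen and the amino nitrogen N5, and it is bonded to C2. C2 is a stereocentre with four different groups on it: a methyl group, an amino group, the cyano group, attached through C7, and C3.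

Which bond does what? C3-N5 breaks, C2-C7 breaks, and the new bond N5-C7 forms, in the same step. C2-C3 rises to a double bond. Where do the reacting atoms meet? At the saddle point, C2, C3, N5 and C7 form a ring of four atoms.

What do you get? Two molecules come out. One is cyanamide, in which C7 now bears the amino nitrogen N5. The other is a ketenimine: C2 now bears its methyl and amino groups and a double bond to C3, and C3 has a double bond on each side, to C2 and to its nitrogen.

Both barriers are electronic energies in the gas phase, counted from the minimum at the reactant end of the path, on geometries from B3LYP-D3(BJ)/def2-SVP. This step's barrier reads 88.7 kcal/mol at B3LYP/def2-SVP and 88.9 kcal/mol at B3LYP-D3(BJ)/def2-SVP, a move by +0.2 kcal/mol. Eight of ten of the 419 steps of its class computed alike show a move between -1.5 kcal/mol and +0.1 kcal/mol, with a median of -0.5 kcal/mol: this step lies over the upper end of that span. A small median move, -0.5 kcal/mol: what counts on a next step of this class computed alike is the allowance, 1.0 kcal/mol around the barrier at B3LYP/def2-SVP with the median added: it held in eight of ten or more of these steps. If nothing is added, this step's barrier at B3LYP/def2-SVP is 0.2 kcal/mol off the one at B3LYP-D3(BJ)/def2-SVP; once the median is added the distance is 0.7 kcal/mol (the sum: 88.2 kcal/mol): within the allowance; on this step the median added makes the miss larger, not smaller; the allowance is the greater distance from the median to an end of the span, so a step past the end nearer the median may still lie within it. The 419 steps counted include this step.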